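Notes to self on the ring opening `C[CH:9]1[CH2:5][C:7](=O)[CH2:8]1>>C[CH:9]=[CH2:8].O=[C:7]=[CH2:5]`. What the forecaster could see: the drawn structures, the list of bonds that change, the method and the medium. What it could not see: any energy, any length, any bond order from the calculation.

The drawn structures first. The reactant `C[CH:9]1[CH2:5][C:7](=O)[CH2:8]1` is a four-membered ring with a carbonyl group at C7 and a methyl group on C9. C7 is joined to the two methylene carbons C5 and C8, and both of these are joined to C9. The products are `[CH2:8]=[CH:9]C` and `[CH2:5]=[C:7]=O`. To get there, C9-C5 breaks and C7-C8 breaks. C9-C8 rises to a double bond, and C5-C7 rises to a double bond. No atom moves from one fragment to the other.

Now the forecast, shortened. The forecaster reasoned that two carbon-carbon single bonds would have to be stretched a good way before the new double bonds pay anything back. It therefore expected a high barrier. The forecaster thought the methyl group would take something off what a ring lacking it would need. On the lengths, the forecaster argued that pulling C9 away from C5 should be the cheaper motion, since the methyl group was thought to steady the carbon centre left at C9. The forecaster pictured the fragment made by cutting the bond at the carbonyl carbon as uncomfortable until the geometry of the final cumulated product would be reached. It expected C9-C5 to be the more stretched of the two bonds at the saddle point. On the position, the forecaster reasoned that an energetically costly step should push the saddle point toward the products. The forecaster judged that the uneven bond breaking would let the energy level off, and it concluded that the saddle point would be central.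

On to the computed geometry. The ring starts with a C9-C5 distance of 1.56 Å at the reactant end of the path and a C7-C8 distance of 1.53 Å. At the saddle point the reacting atoms still form a ring of four atoms. The optimised structure there has a C9-C5 distance of 2.58 Å at the transition state. The forecast of 2.20 Å for C9-C5 is 0.38 Å shorter than the calculated value. The bond at the carbonyl carbon comes out as a C7-C8 distance of 1.71 Å. For this second length, the forecast of 1.92 Å for C7-C8 is 0.21 Å longer than the calculated value.

A convention is needed here: unless something else is named, an energy here is an electronic energy at ωB97M-V/def2-TZVP on geometries from B3LYP-D3(BJ)/def2-SVP in the gas phase, and a barrier is counted from the minimum at the reactant end of the path. The calculation gives a barrier in electronic energy above the minimum at the reactant end of the path at ωB97M-V/def2-TZVP//B3LYP-D3(BJ)/def2-SVP in the gas phase that comes to 51.4 kcal/mol. The blind forecast of 53.0 kcal/mol for the barrier in electronic energy above the minimum at the reactant end of the path at ωB97M-V/def2-TZVP//B3LYP-D3(BJ)/def2-SVP in the gas phase lies 1.6 kcal/mol over the calculated value and counts as a hit. For my own bookkeeping, the whole step comes with a reaction energy of 23.2 kcal/mol in electronic energy between the minima at the two ends of the path at ωB97M-V/def2-TZVP//B3LYP-D3(BJ)/def2-SVP in the gas phase.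

Next question: how far have the bonds come at the top? One more convention: by bond order is meant the Wiberg bond order in the IAO basis, by charge the IAO charge, at B3LYP-D3(BJ)/def2-SVP. In the calculation, C9-C5 stands at 70% of its change in bond order at the transition state, and C7-C8 stands at 31% of its change in bond order. The two bonds that stay in the fragments appear as C9-C8 with a bond order of 1.25 and C5-C7 with a bond order of 1.42. The two breaking bonds have made 51% of their change in bond order on average. Regarding where the saddle point sits on the path, the blind forecast that the transition state would be central holds: this is a central transition state.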